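`C=CC[N+:8](=[CH2:5])[O-:7].C/[CH:1]=[CH:9]/C=O`

An allyl group sits on N8 of `C=CC[N+:8](=[CH2:5])[O-:7]`; the same nitrogen bears a formal positive charge, a double bond to the methylene carbon C5 and a single bond to O7, which bears a formal negative charge. In `C/[CH:1]=[CH:9]/C=O` the double bond C9-C1 is drawn trans, with a methyl group on C1 and a formyl group on C9. The step as drawn is `C=CC[N+:8](=[CH2:5])[O-:7].C/[CH:1]=[CH:9]/C=O>>C=CC[N:8]1[CH2:5][C@H:9](C=O)[C@@H:1](C)[O:7]1`. The step drawn here, read from left to right, is a 1,3-dipolar cycloaddition of a nitrone to an alkene. The reacting ends of the nitrone are C5 and O7, and those of the alkene are C9 and C1. C5-C9 forms, and O7-C1 forms. C5-N8 drops to a single bond, and C9-C1 drops to a single bond. At the saddle point the five reacting atoms form a ring, with an exo arrangement, the formyl group as reference group, and an s-trans carbonyl group on C9. The new ring of `C=CC[N:8]1[CH2:5][C@H:9](C=O)[C@@H:1](C)[O:7]1` carries the allyl group on a neutral N8, the formyl group on C9 and the methyl group on C1, with C9 and C1 drawn as stereocentres.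

In this class two molecules meet at the saddle point; its barriers here are measured from the separated molecules, at B3LYP-D3(BJ)/def2-SVP, gas phase, on that level's own geometries and harmonic frequencies. No vibration is ever at rest; what all of them keep at absolute zero is the zero-point energy, and its change enters the barrier. With zero-point energy the barrier of this step reads 6.4 kcal/mol, in electronic energy 4.7 kcal/mol: they differ by the correction, +1.7 kcal/mol. 319 of this class's steps give a median correction of +1.6 kcal/mol; their middle four fifths span +1.2 kcal/mol to +1.9 kcal/mol; the step told here lies inside that range. With 1.6 kcal/mol added, the electronic barrier met the barrier with zero-point energy within 0.4 kcal/mol in at least four of five counted steps; the same serves for a further step of the class. For this step the sum is 6.3 kcal/mol, the computed barrier 6.4 kcal/mol: a gap of 0.1 kcal/mol, inside the margin.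

How often such an estimate holds was counted on some computed cases of the class; for further cases it may hold less often.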